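Look with me at the two alkynes on the board. In `[CH:5]#[C:2]C(F)(F)F` a trifluoromethyl group sits on C2, and in `[CH:5]#[C:2]C` a methyl group sits on that same atom, while C5 carries a hydrogen in both. Each one meets the same partner, `[CH2-:6][N+:8]#[C:4]c1ccc(OC)cc1`, whose methylene end is C6 and whose C4 carries the methoxyphenyl ring, with N8 between them. Nothing else in the two reactions differs. Which bonds must form? C4-C5 and C6-C2. The group we changed therefore stands on an atom that gains a bond.

What would you predict from the drawings alone? The forecaster reasoned that the methylene end C6 would push electrons into the empty orbital of the alkyne. It expected the methyl group to raise that orbital slightly and the trifluoromethyl group to lower it markedly. The forecaster thought that the trifluoromethyl group would steer C6 toward C5 and away from C2, and it judged that the lowered orbital would outweigh this. The forecaster expected the trifluoromethyl member to have the lower barrier, and it guessed a size for the gap.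

The level is ωB97M-V/def2-TZVP//B3LYP-D3(BJ)/def2-SVP in the gas phase and the energies are given in electronic energy, unless something else is named; a barrier is counted from the separated molecules. The blind forecast that the trifluoromethyl member would have the lower barrier holds: the barrier in electronic energy above the separated molecules at ωB97M-V/def2-TZVP//B3LYP-D3(BJ)/def2-SVP in the gas phase for the methyl member, 10.6 kcal/mol, is higher than that for the trifluoromethyl member, 1.4 kcal/mol. As for the size of that gap, the blind forecast of 3.0 kcal/mol for the gap by which the trifluoromethyl member would lie below the other, both barriers taken in electronic energy above the separated molecules at ωB97M-V/def2-TZVP//B3LYP-D3(BJ)/def2-SVP in the gas phase, came out 6.2 kcal/mol too small. Swap the group on C2 and the barrier in electronic energy above the separated molecules at ωB97M-V/def2-TZVP//B3LYP-D3(BJ)/def2-SVP in the gas phase of the trifluoromethyl member lies 9.2 kcal/mol below that of the methyl member. For comparison, the barrier in electronic energy above the separated molecules at B3LYP-D3(BJ)/def2-SVP in the gas phase for the trifluoromethyl member, -1.6 kcal/mol, is lower than that for the methyl member, 7.8 kcal/mol.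

Now you can open up the two transition states. By bond order is meant the Wiberg bond order in the IAO basis, at B3LYP-D3(BJ)/def2-SVP. The changed group stands on C2. The bond to ask about now is C6-C2. How long is it? C6-C2 at the transition state of the methyl member, 2.50 Å, is shorter than that bond at the transition state of the trifluoromethyl member, 2.56 Å. And how far has it come? C6-C2 has made 20% of its change in bond order at the transition state of the methyl member, and C6-C2 has made 15% of its change in bond order at the transition state of the trifluoromethyl member.

Turn now to the other new bond, C4-C5. C4-C5 at the transition state of the methyl member, 2.44 Å, is shorter than that bond at the transition state of the trifluoromethyl member, 2.51 Å, and the share of its change in bond order that C4-C5 has made at the transition state of the methyl member, 19%, and that at the transition state of the trifluoromethyl member, 16%, are about the same.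

How evenly do the two bonds change within a member? C6-C2 and C4-C5 are about equally far along at the transition state of the methyl member. You can also read the two distances across each structure: C6-C2 at the transition state of the methyl member, 2.50 Å, is longer than C4-C5, 2.44 Å, and C4-C5 at the transition state of the trifluoromethyl member, 2.51 Å, is shorter than C6-C2, 2.56 Å. Where do these structures stand on the path? The transition state is early in both members.

And where does the step end? The reaction energy in electronic energy between the separate, relaxed molecules of the two sides at ωB97M-V/def2-TZVP//B3LYP-D3(BJ)/def2-SVP in the gas phase for the trifluoromethyl member, -103.1 kcal/mol, is lower than that for the methyl member, -94.9 kcal/mol.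

Does the C4-C5 distance go along with the barrier here?

In this pair the lower barrier in electronic energy above the separated molecules at ωB97M-V/def2-TZVP//B3LYP-D3(BJ)/def2-SVP in the gas phase goes with the longer C4-C5 distance at the transition state.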